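`C[C:10]1=[C:9](C)[C@@H:5]2[CH:7]=[C:1](C(F)(F)F)[C@H:8]1[C:2](=O)[O:4]2>>O=[C:2]=[O:4].C[c:10]1[cH:8][c:1](C(F)(F)F)[cH:7][cH:5][c:9]1C`

`CO[C:1]1=[CH:7][C@@H:5]2[O:4][C:2](=O)[C@H:8]1[C:10](C)=[C:9]2C>>CO[c:1]1[cH:7][cH:5][c:9](C)[c:10](C)[cH:8]1.O=[C:2]=[O:4]`

As drawn, from left to right, either reaction is a retro-Diels-Alder loss of carbon dioxide from the bicyclic adduct of a 2-pyrone and an alkyne.

The trifluoromethyl member carries a trifluoromethyl group on C1 where the methoxy member carries a methoxy group, and this is the single change between the two structures. Each reactant is a bicycle of eight ring atoms with C5 and C8 as bridgeheads, joined by three bridges of two atoms each: C1 and C7, linked by a double bond; C9 and C10, also linked by a double bond and each bearing a methyl group; and the lactone unit of the carbonyl carbon C2 and the ring oxygen O4. In both reactions two bonds break, C8-C2 and C5-O4, and no bond forms. These two cuts release the lactone bridge: C2 and O4 leave with the carbonyl oxygen as carbon dioxide, one of the two products, and O4-C2 rises to a double bond. The varied group sits on C1, an atom that is no end of either breaking bond. C1 lies next to C8, which loses its bond to C2, and two bonds away from C5, which loses its bond to O4. The six carbons C1, C7, C5, C9, C10 and C8 already form a ring in the reactant. In the other product this ring is a benzene ring, with methyl groups on C9 and C10 and the varied group on C1.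

Each structure is the one optimised in the gas phase, with the solvent model added by a single-point calculation; the barriers are given in electronic energy, all of them at B3LYP-D3(BJ)/def2-SVP; the two barriers have the same kind of zero: the reactant at its lowest located minimum; a gap is called only where it is larger than 1.0 kcal/mol. For the trifluoromethyl member the barrier in the gas phase is 16.3 kcal/mol, for the methoxy member it is 13.4 kcal/mol, a gap of 2.9 kcal/mol with the methoxy member as the lower. In a conductor-like polarizable continuum model of toluene one finds a barrier of 15.7 kcal/mol for the trifluoromethyl member and of 12.0 kcal/mol for the methoxy member; between the two lies a gap of 3.7 kcal/mol, the methoxy member being the lower. The barriers move by -0.6 kcal/mol for the trifluoromethyl member and by -1.4 kcal/mol for the methoxy member between the gas phase and the conductor-like model of toluene; the methoxy member's barrier less the trifluoromethyl member's makes a gap of -2.9 kcal/mol before the change and of -3.7 kcal/mol after, a move of 0.8 kcal/mol. With 329 pairs of 247 reactions of this class counted, barriers move by 0.5 kcal/mol in the median, gaps by 0.2 kcal/mol, each taken without its sign; in eight of ten pairs the gap moves by 0.4 kcal/mol at most; where the gap is called in the gas phase, in 129 pairs, the order holds in the conductor-like model of toluene in 115, turns in none and is too close to call in 14; this pair is among those counted. When a further pair of the class is taken up, the gap in the gas phase stands for the gap in the conductor-like model of toluene, give or take 0.4 kcal/mol in eight cases of ten; against a gap's 0.2 kcal/mol, a barrier's own median move is 0.5 kcal/mol: twice as much or more; none of these numbers says how accurate the continuum model is. This pair's own move of the gap, 0.8 kcal/mol, lies beyond the 0.4 kcal/mol that covers eight cases of ten; and the order stands: the lower barrier is the methoxy member's in the gas phase and in the conductor-like model of toluene.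

How often such an estimate holds was counted on some computed cases of the class; for further cases it may hold less often.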